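For the step `N[N:5](O)[C:4](=[O:2])[CH:1]=[CH2:7]>>N[N:5](O)[CH2:7][CH:1]=[C:4]=[O:2]`, what barrier do two kinds of calculation give, where does the step stand among its class, and what is to be allowed for on a next step of that class?

The bond to be made is N5-C7 and the bond to be broken is N5-C4. By its class are meant the steps of two public data sets, computed anew, that share its pattern of bonds formed, broken and changed in order between the same elements.

The reactant is a single open-chain molecule, and the product is a single open-chain molecule with the same atoms, so the step is an isomerisation with no partner. In the reactant, C4 is a carbonyl carbon: it carries O2 by a double bond, N5 by a single bond and C1 by a single bond, and it bears no hydrogen. C1 bears one hydrogen and is joined by a double bond to C7, a methylene end with two hydrogens. N5 carries an amino group and a hydroxyl group, and both stay on it through the step. The nitrogen with these two groups therefore passes from the carbonyl carbon to the methylene end, across C1. Two carbon-carbon bonds change in the same step: C1-C7 drops to a single bond, and C4-C1 rises to a double bond. O2 stays on C4 with a double bond as drawn, and each hydrogen stays on its carbon. At the saddle point four of the five labelled atoms, N5, C4, C1 and C7, form a ring, and a bond that changes only in its computed order, C4-O2, lies outside it. The product is a ketene: C4 now bears C1 and O2 and nothing else, and C7 holds N5.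

On geometries from B3LYP-D3(BJ)/def2-SVP throughout: electronic energies in the gas phase, with barriers from the minimum at the reactant end of the path. This step's barrier is 56.0 kcal/mol at B3LYP/def2-SVP and 55.4 kcal/mol at B3LYP-D3(BJ)/def2-SVP: it moves by -0.6 kcal/mol. The class's own record, 181 steps computed alike: a median move of -0.4 kcal/mol, eight of ten from -1.1 kcal/mol to +0.1 kcal/mol: this step lies inside that span. A small median move, -0.4 kcal/mol: what counts on a next step of this class computed alike is the allowance, 0.7 kcal/mol around the barrier at B3LYP/def2-SVP with the median added: it held in eight of ten or more of these steps. On this step itself 56.0 kcal/mol with the median added gives 55.6 kcal/mol, 0.2 kcal/mol from the 55.4 kcal/mol at B3LYP-D3(BJ)/def2-SVP: within that allowance; without the median added the miss is 0.6 kcal/mol; this step is one of the 181 steps counted.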